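Take the step as drawn: `C[C:2]#[N+:4][CH2-:3].CCC[C:9]#[N:8]>>CCC[C:9]1=[N:8][CH2:3][N:4]=[C:2]1C`. As drawn, from left to right, this step is a 1,3-dipolar cycloaddition of a nitrile ylide to a nitrile. What sits on the reacting atoms? C2 carries a methyl group, C9 carries a propyl group, C3 is a methylene end with two hydrogens and the formal negative charge, and N8 is a terminal nitrogen with no substituent. What is each molecule? On the left, the ylide is a chain of C2, N4 and C3, with a triple bond from C2 to N4 and the formal positive charge on N4. Its partner is a nitrile with a chain of four carbons, ending in C9, which is triple-bonded to N8. On the right you have one neutral molecule, a five-membered ring of C9, N8, C3, N4 and C2. Which bonds are new? Two bonds form, C2-C9 and C3-N8. Which are gone? No bond breaks outright. C9-N8, triple on the left, is drawn double on the right, and the ylide's triple bond is drawn double too. Only the level of the energy changes: the geometries are those of B3LYP-D3(BJ)/def2-SVP; each reaction energy is taken between the separate, relaxed molecules of the two sides; all energies are electronic energies in the gas phase. For this step the calculation gives a reaction energy of -61.5 kcal/mol at B3LYP-D3(BJ)/def2-SVP and of -64.4 kcal/mol at ωB97M-V/def2-TZVP; the shift is -2.9 kcal/mol. In this class, with 39 steps counted, the shift has its median at -2.9 kcal/mol; -3.7 kcal/mol to -2.3 kcal/mol holds eight of ten; among those counted, this step lies inside that span. Given a further step of the class, the reaction energy at ωB97M-V/def2-TZVP is estimated as the one at B3LYP-D3(BJ)/def2-SVP less 2.9 kcal/mol, with a margin of 0.8 kcal/mol, that span's farthest reach from its median; the margin is on the shift between the two levels alone, not on how accurate either level is. On this step -61.5 kcal/mol less 2.9 kcal/mol gives -64.4 kcal/mol, which is the value computed at ωB97M-V/def2-TZVP to the tenth.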